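Bonds to track in `CCOC(=O)[C:6]1=[CH:4][C:3](=O)[CH2:1]1>>CCOC(=O)[C:6]([CH:4]=[C:3]=O)=[CH2:1]`: C3-C1 breaks, and no new bond forms. C3-C4 rises to a double bond, C6-C1 rises to a double bond, and C4-C6 drops to a single bond. The ester group stays on C6 and the carbonyl oxygen stays on C3. The drawn reactant holds a four-membered ring, and the drawn product holds none.

As drawn, from left to right, this step is an electrocyclic ring opening of a cyclobutenone to a vinylketene.

What do I write down as the barrier of this saddle point? Which kind of energy does the figure belong to, and from which starting point is it counted? And where does the step end relative to the reactant?

Convention for these notes: unless something else is named, an energy here is an electronic energy at ωB97M-V/def2-TZVP on geometries from B3LYP-D3(BJ)/def2-SVP in the gas phase and a barrier is counted from the reactant at its lowest located minimum. Start from the bare electronic energy: the saddle point carries a barrier of 27.9 kcal/mol in electronic energy above the reactant at its lowest located minimum at ωB97M-V/def2-TZVP//B3LYP-D3(BJ)/def2-SVP in the gas phase. Next on the ladder comes the zero-point term, and the saddle point now carries a barrier of 26.3 kcal/mol in electronic energy with zero-point energy above the reactant at its lowest located minimum at ωB97M-V/def2-TZVP//B3LYP-D3(BJ)/def2-SVP in the gas phase. The barrier, counted from the reactant at its lowest located minimum, falls by 1.6 kcal/mol when electronic energy with zero-point energy takes the place of electronic energy at B3LYP-D3(BJ)/def2-SVP in the gas phase. Enthalpy comes next, with a barrier of 26.3 kcal/mol in enthalpy above the reactant at its lowest located minimum at ωB97M-V/def2-TZVP//B3LYP-D3(BJ)/def2-SVP in the gas phase. Harmonic free energy gives a barrier of 26.3 kcal/mol in free energy (harmonic, 1 atm) above the reactant at its lowest located minimum at ωB97M-V/def2-TZVP//B3LYP-D3(BJ)/def2-SVP in the gas phase. The low modes after Grimme give a barrier of 26.3 kcal/mol in free energy (low modes after Grimme, 1 atm) above the reactant at its lowest located minimum at ωB97M-V/def2-TZVP//B3LYP-D3(BJ)/def2-SVP in the gas phase.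

A standard state is the fixed reference, for a dissolved species a concentration, at which every species is taken to stand when its free energy is quoted. On the concentration reference, harmonic free energy gives a barrier of 26.3 kcal/mol in free energy (harmonic, 1 M) above the reactant at its lowest located minimum at ωB97M-V/def2-TZVP//B3LYP-D3(BJ)/def2-SVP in the gas phase. With the low modes after Grimme, my note for that reference is a barrier of 26.3 kcal/mol in free energy (low modes after Grimme, 1 M) above the reactant at its lowest located minimum at ωB97M-V/def2-TZVP//B3LYP-D3(BJ)/def2-SVP in the gas phase. The barrier, counted from the reactant at its lowest located minimum, falls by 1.6 kcal/mol when free energy (harmonic, 1 M) takes the place of electronic energy at B3LYP-D3(BJ)/def2-SVP in the gas phase.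

Now the zero of the count. This step has one molecule going in and no partner, so the two zeros to compare both belong to the reactant. Everything so far starts from the reactant at its lowest located minimum. The minimum at the reactant end of the path is a starting point of its own, and from there the calculation places a barrier of 28.0 kcal/mol in electronic energy above the minimum at the reactant end of the path at ωB97M-V/def2-TZVP//B3LYP-D3(BJ)/def2-SVP in the gas phase.

Now the end of the path. The step has a reaction energy of -3.3 kcal/mol in electronic energy between the minima at the two ends of the path at ωB97M-V/def2-TZVP//B3LYP-D3(BJ)/def2-SVP in the gas phase. The step also has a reaction energy of -5.9 kcal/mol in electronic energy between the minima at the two ends of the path at B3LYP-D3(BJ)/def2-SVP in the gas phase.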